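A: Begin with what the forecaster could see. It had the two drawn structures, `C=C(O)OC(=C)C(C)N` and `C=C(O)CC(=O)C(C)N`, the list of bonds that change, and the method and medium. It saw nothing of the calculation itself.

B: And what do the drawings say by themselves?

A: With labels the step is `C=[C:4](O)[O:5][C:8](C(C)N)=[CH2:1]>>C=[C:4](O)[CH2:1][C:8](C(C)N)=[O:5]`. C4 carries a hydroxyl group and a terminal methylene group, and in the reactant it hangs on O5. In the product the same carbon sits on C1, the methylene end of the neighbouring vinyl group. C4-C1 forms and C4-O5 breaks. C8-O5 rises to a double bond. C8-C1 drops to a single bond. The reacting atoms C4, O5, C8 and C1 close a ring of four atoms at the transition state.

B: How did the forecaster get from there to a barrier?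

A: The forecaster reasoned that a shift through four centres is unfavourable in orbital terms and forces an awkward geometry on the migrating carbon, so the barrier should lie above that of six-centre rearrangements. It thought that the hydroxyl group, the amine-bearing side chain and the methylene group on C4 could stabilise charge building up across the ring. That should take something off the barrier, the forecaster argued.

B: And the position of the saddle point?

A: The forecaster reasoned that the gain of a ketone carbonyl and a new carbon-carbon bond would pull the saddle point toward the reactant side. It also argued that in so tight a ring both bonds should be advanced there. Its guess was a central transition state.

B: The lengths?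

A: The forecaster expected the forming carbon-carbon contact to be the more stretched of the two. The breaking carbon-oxygen bond should be clearly lengthened against the reactant, in the forecaster's view.

B: Then to the optimised structures. What does C4-O5 start from?

A: The reactant minimum has a C4-O5 distance of 1.37 Å at the reactant end of the path. The saddle point, which carries a single imaginary frequency of 942i cm-1, shows a C4-O5 distance of 1.92 Å at the transition state. The forecast of 1.95 Å for C4-O5 was 0.03 Å too long, which counts as a hit.

B: And the new bond?

A: At that same point the calculation finds a C4-C1 distance of 2.24 Å. On this contact, the forecast of 2.05 Å for C4-C1 was 0.19 Å too short. In the product minimum the bond has settled to a C4-C1 distance of 1.52 Å at the product end of the path.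

B: How far have the two bonds come in bond order?

A: One convention beforehand: charges are IAO charges and bond orders are Wiberg bond orders in the IAO basis, at B3LYP-D3(BJ)/def2-SVP. Taken one by one, C4-O5 stands at 60% of its change in bond order at the transition state, and C4-C1 stands at 31% of its change in bond order. Over the pair, the two forming and breaking bonds have made 46% of their change in bond order on average. As to where the saddle point lies, the blind forecast that the transition state would be central holds: this is a central transition state.

B: Do the charges on O5 and C1 move?

A: O5 goes from a charge of -0.33 e on O5 at the reactant end of the path to a charge of -0.47 e on O5 at the transition state. C1 goes from a charge of -0.39 e on C1 at the reactant end of the path to a charge of -0.46 e on C1 at the transition state.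

B: Now the energies. What is the convention?

A: Throughout, energies are given in electronic energy at ωB97M-V/def2-TZVP//B3LYP-D3(BJ)/def2-SVP in the gas phase, unless something else is named, and a barrier is counted from the minimum at the reactant end of the path. From end to end the step has a reaction energy in electronic energy between the minima at the two ends of the path at ωB97M-V/def2-TZVP//B3LYP-D3(BJ)/def2-SVP in the gas phase that comes to -20.2 kcal/mol.

B: How high is the climb?

A: Two other functionals come in here. One yields a 69.4 kcal/mol barrier in electronic energy above the minimum at the reactant end of the path at B3LYP-D3(BJ)/def2-SVP in the gas phase. Another yields a 75.9 kcal/mol barrier in electronic energy above the minimum at the reactant end of the path at M06-2X/def2-TZVP//B3LYP-D3(BJ)/def2-SVP in the gas phase. The reference method has a 72.1 kcal/mol barrier in electronic energy above the minimum at the reactant end of the path at ωB97M-V/def2-TZVP//B3LYP-D3(BJ)/def2-SVP in the gas phase. The blind forecast of 42.0 kcal/mol for the barrier in electronic energy above the minimum at the reactant end of the path at ωB97M-V/def2-TZVP//B3LYP-D3(BJ)/def2-SVP in the gas phase was 30.1 kcal/mol too low.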